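What could the forecaster see? It had the drawn reaction, `C1(=C[C@@H](C[N:3](C)C1)C)c1nc(no1)C.[Br:5][CH2:6]c1ccc(cc1)F>>Cc1noc(C2=C[C@H](C)C[N@+:3](C)([CH2:6]c3ccc(F)cc3)C2)n1.[Br-:5]`, with the bonds that change, the level, the medium and the question asked; it had no number of the calculation.

The step is an SN2 attack on an alkyl halide by a tertiary amine. In the substrate N3 carries a methyl group and two ring carbons, and C6 of the fluorobenzyl bromide carries Br5 and the benzene ring. In the product N3 bears four carbons and a formal positive charge, and Br5 stands apart as bromide. N3-C6 forms and C6-Br5 breaks.

How high should the barrier be? The forecaster reasoned that two neutral molecules become a charge-separated pair. It argued that nothing around them would stabilise those charges, so the barrier should be high. Bromide should be a good leaving group. The ring at C6 should help by delocalising the loosened benzylic centre. The oxadiazole-bearing alkene should slightly weaken N3 as a nucleophile. The forecaster expected attraction between the partners to offset part of the electronic barrier. Bringing two molecules together at a standard state should add a further cost in free energy.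

How long should the changing bonds be at the saddle point? The forecaster expected C6-Br5 to be strongly stretched, since bromide should carry much of the charge there. It expected N3-C6 to be fairly advanced and clearly longer than a finished bond. It reasoned that help from the ring should keep that distance somewhat long.

The neural network potential OrbMol v2 gave the geometries and energies. Energies are gas-phase free energy (1 atm, 298 K, Grimme's treatment of low modes), measured from the separate molecules, save where noted.

How high does the barrier lie? The calculation arrives at a 34.3 kcal/mol barrier. The blind guess of 27.0 kcal/mol for the barrier lay 7.3 kcal/mol too low. A single starting conformer lies behind the barrier.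

How far has C6-Br5 stretched? GFN2-xTB provided both the charges and the Wiberg bond orders. The optimised structures show C6-Br5 at 1.96 Å at the start of the path. Next comes a bond order of 0.45 for C6-Br5 at the saddle point, with C6-Br5 at 2.57 Å at the transition state. The guess of 2.50 Å for C6-Br5 turned out 0.07 Å too short.

And what of N3-C6? The computed product has N3-C6 at 1.53 Å at the product end. The saddle point shows a bond order of 0.35 for N3-C6 at the saddle, with N3-C6 measuring 1.97 Å at the saddle point. The forecast of 2.08 Å for N3-C6 was 0.11 Å too long. The potential aims to copy ωB97M-V with def2-TZVPD.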